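Which bonds change when this open chain closes to a ring, and what can I carry over to a further step of the same class?

Start with what sits at the atoms in the drawing, `CO/[C:5](=[N:7]\C)[N-:6][N+:1]#[C:3]c1ccc(C)cc1>>CO[c:5]1[n:7](C)[c:3](-c2ccc(C)cc2)[n:1][n:6]1`. The step drawn here, read from left to right, is a ring closure of an N-imidoyl nitrile imine to a 4H-1,2,4-triazole.

On the left, C3 stands at one end of the chain and carries a para-tolyl ring. C5 bears a methoxy group and is joined by a double bond to N7, which carries a methyl group. From C5 the chain runs through a single bond to N6, then on to N1, and a triple bond joins N1 to C3. N6 bears a formal negative charge and N1 a formal positive one, and the molecule as a whole is neutral. C3 and N7 have no bond between them on this side.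

On the right stands a five-membered ring of two carbons and three nitrogens, in the order C5, N7, C3, N1, N6, with no formal charge on any atom. The new bond is C3-N7, and it closes the ring. N7 is now bound to three carbons: C3, C5 and its methyl carbon. Written with localised bonds, the ring shows three further changes. C5-N7 drops to a single bond. N6-C5 rises to a double bond. C3-N1, triple on the left, is a double bond on the right. N1 and N6 carry no substituent in the ring. No connection drawn on the left is gone on the right.

One set of geometries, optimised at B3LYP-D3(BJ)/def2-SVP, serves both levels; by reaction energy is meant the difference between the reactant and the product, each at its lowest located minimum; the energies are electronic, in the gas phase. At B3LYP-D3(BJ)/def2-SVP this step's reaction energy is -50.3 kcal/mol; at B3LYP-D3(BJ)/def2-TZVP it is -48.4 kcal/mol; that is a shift of +1.9 kcal/mol. Over 65 counted steps of this class, the median shift is +1.7 kcal/mol and eight of ten fall between +1.0 kcal/mol and +2.2 kcal/mol; among those counted, this step lies inside that span. With a further step of this class in hand, add 1.7 kcal/mol to its reaction energy at B3LYP-D3(BJ)/def2-SVP to estimate the one at B3LYP-D3(BJ)/def2-TZVP, usually to within 0.7 kcal/mol (how far that span reaches from its median); such a margin covers the move from one level to the other and says nothing of the error left at the second. For this step the rule yields -50.3 kcal/mol plus 1.7 kcal/mol, that is -48.6 kcal/mol; at B3LYP-D3(BJ)/def2-TZVP the calculation gives -48.4 kcal/mol, 0.2 kcal/mol away, inside the margin; if the 1.7 kcal/mol is left out, the gap comes to 1.9 kcal/mol.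

How often such an estimate holds was counted on some computed cases of the class; for further cases it may hold less often.

B3LYP-D3(BJ)/def2-TZVP puts this step's reaction energy too high: on the same geometries ωB97M-V/def2-TZVP gives -57.9 kcal/mol.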